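A practical chemist starts with the drawing: `COCc1cc[c:4]([N:5]=[N+:8]=[N-:1])[n:6]c1>>COCc1cc[c:4]2[n:5][n:8][n:1][n:6]2c1`. The forecaster reasoned that the end nitrogen of the azide would swing over to the ring nitrogen beside it. The step drawn here, read from left to right, is an azide-tetrazole ring closure.

The drawing itself tells you where everything sits. The azide chain hangs on C4 of the pyridine ring and runs through N5 and N8 out to N1. N6 is the ring nitrogen joined to C4. The methoxymethyl group sits on the ring carbon across from C4. The one new bond on the drawing is N6-N1, so N1 has to reach N6. The product as drawn carries a five-membered ring of four nitrogens and one carbon, fused to the six-membered ring.

The forecaster reasoned that N6 would bring its lone pair to N1. It thought the electrons of the azide and of the ring would simply shift round into the new ring. The forecaster reasoned that the barrier should be kept down because no bond would break outright. The forecaster judged the methoxymethyl group too remote to shift that barrier. It expected a fairly even closure. The forecaster pictured the N6-N1 distance at the transition state roughly midway between the open separation and the finished bond. That would put the transition state in the middle of the path. From this picture, the forecaster guessed a figure for the barrier and a figure for that distance.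

Now to the calculation. Barriers are counted from the minimum at the reactant end of the path; unless something else is named they are given in electronic energy, in the gas phase, at ωB97M-V/def2-TZVP//B3LYP-D3(BJ)/def2-SVP. The climb from the open azide comes out as a barrier in electronic energy above the minimum at the reactant end of the path at ωB97M-V/def2-TZVP//B3LYP-D3(BJ)/def2-SVP in the gas phase that comes to 19.9 kcal/mol. The blind forecast of 21.0 kcal/mol for the barrier in electronic energy above the minimum at the reactant end of the path at ωB97M-V/def2-TZVP//B3LYP-D3(BJ)/def2-SVP in the gas phase was 1.1 kcal/mol too high, which counts as a hit. Carrying the closure through to the drawn product, the calculation arrives at a reaction energy in electronic energy between the minima at the two ends of the path at ωB97M-V/def2-TZVP//B3LYP-D3(BJ)/def2-SVP in the gas phase that comes to -4.9 kcal/mol. The path runs in one stage.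

A chemist wants to see the new bond itself. The optimised structure has N6-N1 at 1.98 Å at the transition state. The forecast of 1.95 Å for N6-N1 was 0.03 Å too short, which counts as a hit. The closed product has N6-N1 at 1.35 Å at the product end of the path.

Next, the electrons. Charges are IAO charges and bond orders are Wiberg bond orders in the IAO basis, at B3LYP-D3(BJ)/def2-SVP. Start with the two atoms being joined. Along the path, the ring side shows N6 with a charge of -0.31 e at the reactant end of the path, then N6 with a charge of -0.18 e at the transition state. The azide end shows N1 with a charge of -0.13 e at the reactant end of the path, then N1 with a charge of -0.07 e at the transition state.

How far have the bonds come at the transition state? The computed structure has an N6-N1 bond order of 0.45, a C4-N5 bond order of 1.18 and an N8-N1 bond order of 2.09. N6-N1 stands at 37% of its change in bond order. As for where the transition state sits on the path, the blind forecast that the transition state would be central does not hold: this is an early transition state.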